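What exactly changes between these two molecules, and how high is the barrier of this step?

Let us begin with the groups that sit on the reacting atoms, as drawn in `CCC/[C:2](C)=[S+:5]/[O-:1].C[C:6]#[C:9]Br>>CCC[C@@:2]1(C)[S:5][O:1][C:6](C)=[C:9]1Br`. The step drawn here, read from left to right, is a 1,3-dipolar cycloaddition of a sulfine (a thiocarbonyl oxide) to an alkyne.

Take the sulfine on the left. Its carbon, C2, carries a propyl group and a methyl group and is double-bonded to S5. S5 in turn bears O1. The drawing puts a formal positive charge on S5 and a formal negative charge on O1. Now the alkyne. Its two ends differ: C6 bears a methyl group, C9 bears a bromine atom, and a triple bond joins them. None of the carbons C2, C6 and C9 carries a hydrogen.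

Two bonds form in this step. C2, the carbon end of the sulfine, joins C9, the alkyne carbon with the bromine: C2-C9 is a new bond. O1, the oxygen end of the sulfine, joins C6, the alkyne carbon with the methyl group: O1-C6 is the other new bond. In the same step C2-S5 drops to a single bond and C9-C6 drops to a double bond.

The product is a five-membered ring of C2, S5, O1, C6 and C9, and its one double bond lies between C6 and C9. C2 now bears the propyl group, the methyl group, S5 and C9, and is drawn as a stereocentre. S5 and O1 now carry no formal charge, and each has two single bonds within the ring.

Counted from the separated molecules: electronic energies, gas phase, geometries from B3LYP-D3(BJ)/def2-SVP throughout.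

-10.0 kcal/mol: by so much this step's barrier moves from B3LYP/def2-SVP, 22.7 kcal/mol, to B3LYP-D3(BJ)/def2-SVP, 12.7 kcal/mol.

For that change the class's median is -8.9 kcal/mol over 511 steps computed alike; eight of ten lie between -10.6 kcal/mol and -6.8 kcal/mol; this step lies inside that span.

Add the class's median to a barrier at B3LYP/def2-SVP: in eight of ten or more of these steps the sum lay within 2.1 kcal/mol of the barrier at B3LYP-D3(BJ)/def2-SVP; on a next step of the class allow for as much.

On this step itself 22.7 kcal/mol with the median added gives 13.8 kcal/mol, 1.1 kcal/mol from the 12.7 kcal/mol at B3LYP-D3(BJ)/def2-SVP: within that allowance. A basis as small as def2-SVP describes oxidised sulfur poorly. This step's barrier is better taken from ωB97M-V/def2-TZVP, which on the same geometries gives 22.5 kcal/mol.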